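In `N#CC[C:4](CC#N)=[O+:3][O-:6].CC[OH:7]>>CC[O:7][C:4](CC#N)(CC#N)[O:3][OH:6]`, C4-O7 and O6-H7 have to be made and O7-H7 has to be broken: what does each molecule bring to this step, and what does the product look like atom by atom?

As drawn, from left to right, this step is an addition of the O-H bond of a single water or alcohol molecule across a carbonyl oxide, computed in the gas phase.

Take the left side molecule by molecule. The carbonyl oxide has a chain of three reacting heavy atoms: C4, O3 and O6. C4 carries two cyanomethyl groups, each a methylene group bearing a cyano group, and a double bond to O3. O3 bears a formal positive charge, and O6, the terminal oxygen, bears a formal negative charge. The alcohol is ethanol: its oxygen O7 holds an ethyl group and the hydrogen H7.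

On the right stands one neutral molecule. C4-O7 forms, a new bond from the carbonyl oxide's carbon to the oxygen of the alcohol. O7-H7 breaks, and O7 is now the oxygen of an ethoxy group on C4. O6-H7 forms at the terminal oxygen, where the formal negative charge is gone, and O6 with H7 is now the end of a hydroperoxide group. C4-O3 drops to a single bond, and the formal positive charge at O3 is gone as well. C4 now has four single bonds.

The level is B3LYP-D3(BJ)/def2-SVP in the gas phase, for geometries and harmonic frequencies too; a reaction energy here is the product side's energy less the reactant side's, taken between the separate, relaxed molecules of the two sides; throughout this class two molecules become one; each species counts as an ideal gas at 1 atm, 298.15 K; what is called the entropy term is minus the temperature times the change of entropy: plus where entropy is lost, minus where it is gained. A correction of +15.4 kcal/mol leads from this step's reaction energy of -53.0 kcal/mol in electronic energy to -37.6 kcal/mol in free energy. Two molecules end as one, so free motion has turned into vibration: the entropy term alone comes to +12.7 kcal/mol; beside the entropy term stands +2.7 kcal/mol of zero-point energy and thermal enthalpy. Taking every class together, over 30,148 computed steps in which two molecules become one, none larger than 28 non-hydrogen atoms, the middle one of the corrections is +18.1 kcal/mol; four in five stay between +16.0 kcal/mol and +19.8 kcal/mol; so the rule by the count of molecules reads, for a step of no known class: its electronic reaction energy plus 18.1 kcal/mol, with 2.1 kcal/mol as the margin. That margin comes from the classes counted, most of them cycloadditions, and does not hold for every class: many steps that join two molecules add only about 15 kcal/mol. +15.6 kcal/mol is the median correction of 124 counted steps of this one class; four in five of them lie from +13.7 kcal/mol to +16.6 kcal/mol; this step lies inside that range. Knowing the class sharpens the estimate: add 15.6 kcal/mol to the electronic reaction energy of a further step to reach the one in free energy, margin 1.9 kcal/mol, and at least four in five of the counted corrections lie that near the median; both margins are on the correction between the two kinds of energy, neither on the level's own error. Worked on this step, the rule by the count of molecules gives -34.9 kcal/mol; the calculation has -37.6 kcal/mol; the two lie 2.7 kcal/mol apart, outside the count's margin of 2.1 kcal/mol. The class's rule yields -53.0 kcal/mol plus 15.6 kcal/mol, that is -37.4 kcal/mol, and leaves 0.2 kcal/mol to the computed -37.6 kcal/mol: inside the class's margin of 1.9 kcal/mol; of the two the class's rule lands nearer.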